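`CO[C@H:7]1[CH2:3][N:8](C)[C:1]1=O`

Among C7, C3, N8 and C1, which bonds have to be broken and which made in `CO[C@H:7]1[CH2:3][N:8](C)[C:1]1=O>>CO[CH:7]=[CH2:3].C[N:8]=[C:1]=O`?

The step drawn here, read from left to right, is a [2+2] cycloreversion of a beta-lactam to an alkene and an isocyanate.

C7-C1 breaks, and C3-N8 breaks. C7-C3 rises to a double bond. N8-C1 rises to a double bond.

What are the molecules on the two sides? On the left stands `CO[C@H:7]1[CH2:3][N:8](C)[C:1]1=O`, a four-membered ring of C7, C3, N8 and C1 in which C1 is the carbonyl carbon of the lactam. On the right stand two molecules: `[CH2:3]=[CH:7]OC`, methyl vinyl ether, which holds C7 and C3, and `C[N:8]=[C:1]=O`, methyl isocyanate, which holds N8 and C1.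

What sits at the reacting atoms? C7 carries the methoxy group and one hydrogen, and it is a stereocentre on the left; that stereocentre is gone on the right, where C7 is an alkene carbon. C3 is a ring methylene on the left and the terminal methylene of the alkene on the right. N8 carries the methyl group. C1 carries the oxygen, and on the right it has two double bonds, one to N8 and one to that oxygen.

Both reaction energies are taken between the separate, relaxed molecules of the two sides, the reactant side's energy being taken off the product side's; a single level serves throughout, B3LYP-D3(BJ)/def2-SVP in the gas phase, for geometries and harmonic frequencies too; in this class one molecule becomes two; 298.15 K, every species an ideal gas at 1 atm.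

For this step the calculation gives a reaction energy of 11.8 kcal/mol in electronic energy and of -4.8 kcal/mol in free energy: its correction is -16.6 kcal/mol.

-14.1 kcal/mol is the entropy term by itself: splitting one molecule into two trades vibration for translation and rotation; zero-point energy and thermal enthalpy make up the other -2.5 kcal/mol of the correction.

Over all 8,144 computed steps in which one molecule becomes two, whatever their class, none larger than 24 non-hydrogen atoms, the corrections centre on a median of -15.1 kcal/mol, with four in five between -17.1 kcal/mol and -13.3 kcal/mol; for a similar step of a class not counted here: take 15.1 kcal/mol off its electronic reaction energy; margin 2.0 kcal/mol. The margin is too narrow for some kinds of splitting, though, which take off about 18 kcal/mol.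

Set apart as this class, 46 counted steps show a median correction of -16.8 kcal/mol, with -17.9 kcal/mol to -16.2 kcal/mol for four in five; this step's own correction lies inside that range.

For a further step of the class: take 16.8 kcal/mol off its electronic reaction energy to obtain the one in free energy; margin 1.1 kcal/mol (how far that range reaches from its median); what the margin covers is the correction's spread, not the error of a reaction energy.

On this step the coarser rule gives -3.3 kcal/mol against -4.8 kcal/mol computed: 1.5 kcal/mol apart, inside the coarser rule's margin of 2.0 kcal/mol.

The class's rule yields 11.8 kcal/mol less 16.8 kcal/mol, that is -5.0 kcal/mol, and leaves 0.2 kcal/mol to the computed -4.8 kcal/mol: inside the class's margin of 1.1 kcal/mol; here the class's rule comes nearer.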